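In `C[c:2]1[n:11][cH:8][cH:1][n:6][n:3]1.CN(C)[CH:7]=[CH2:9]>>CN(C)[C@H:7]1[C@:2]2(C)[N:11]=[CH:8][C@@H:1]([N:6]=[N:3]2)[CH2:9]1`, the bonds that have to be made are C2-C7 and C1-C9, and none has to be broken.

As drawn, from left to right, this step is a Diels-Alder reaction of an azine with an alkene or allene.

What are the two molecules on the left? `C[c:2]1[n:11][cH:8][cH:1][n:6][n:3]1` is a six-membered ring of three carbons, C1, C2 and C8, and three nitrogens, N3, N6 and N11. `[CH2:9]=[CH:7]N(C)C` is an open-chain alkene with its double bond between C7 and C9.

What sits at the four reacting atoms? C2 and C1 lie opposite each other in the ring; C2 carries a methyl group and C1 a hydrogen. C7 carries a dimethylamino group and a hydrogen, and C9 is a methylene end with two hydrogens. Each new bond joins a ring carbon to an alkene carbon: C2 to the substituted end, C1 to the methylene end.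

What stands on the right? `CN(C)[C@@H:7]1[CH2:9][C@H:1]2[CH:8]=[N:11][C@:2]1(C)[N:3]=[N:6]2` is a single bicyclic molecule with C2 and C1 as its bridgeheads, linked by three bridges of two atoms each: C7-C9, N3-N6 and N11-C8.

Which of the drawn bonds change their order? C7-C9 drops to a single bond. Each of N3-N6 and N11-C8 rises to a double bond. Each of C2-N3, N6-C1, C2-N11 and C8-C1 drops to a single bond.

Both reaction energies are taken between the separate, relaxed molecules of the two sides, the reactant side's energy being taken off the product side's; a single level serves throughout, B3LYP-D3(BJ)/def2-SVP in the gas phase, for geometries and harmonic frequencies too; the class is one in which two molecules become one; each species counts as an ideal gas at 1 atm, 298.15 K. For this step the calculation gives a reaction energy of -7.1 kcal/mol in electronic energy and of 12.2 kcal/mol in free energy: its correction is +19.3 kcal/mol. By itself the entropy term is +16.6 kcal/mol: of two molecules' translation and rotation only one molecule's is left in the product; zero-point energy and thermal enthalpy make up the other +2.7 kcal/mol of the correction. Over all 22,021 computed steps in which two molecules become one, whatever their class, none larger than 28 non-hydrogen atoms, the middle one of the corrections is +18.1 kcal/mol; four in five stay between +16.1 kcal/mol and +19.7 kcal/mol; a step of an unknown class can go by this: add 18.1 kcal/mol to its electronic reaction energy, give or take 2.0 kcal/mol. That margin comes from the classes counted, most of them cycloadditions, and does not hold for every class: many steps that join two molecules add only about 15 kcal/mol. In this class by itself 586 steps are counted: a median correction of +18.7 kcal/mol, with four in five from +17.4 kcal/mol to +20.2 kcal/mol; this step lies inside that range. On a further step of the class the estimate of the reaction energy in free energy is its electronic reaction energy plus 18.7 kcal/mol, give or take 1.5 kcal/mol, as far as that range reaches from the median; a margin here is on the correction alone, not on the reaction energy's own accuracy. This step by the coarser rule: 11.0 kcal/mol, against 12.2 kcal/mol from the calculation, a gap of 1.2 kcal/mol, inside that rule's margin of 2.0 kcal/mol. By the class's median, -7.1 kcal/mol plus 18.7 kcal/mol, the estimate for this step is 11.6 kcal/mol: a gap of 0.6 kcal/mol to the computed 12.2 kcal/mol, inside the class's margin of 1.5 kcal/mol; the nearer estimate is the class's.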